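Reacting atoms and what sits on them, straight from the drawing: `C/[CH:2]=[CH:5]/[CH2:6][B:9](C)C>>C[C@H:2]([CH:5]=[CH2:6])[B:9](C)C`. As drawn, from left to right, this step is a 1,3-borotropic shift of an allylboron compound.

In the reactant, C2 carries a methyl group and one hydrogen and is doubly bonded to C5. C5 carries one hydrogen and a single bond on to C6. C6 is a methylene carbon, and it holds the boron, B9. B9 has three bonds as drawn: one to C6 and one to each of two methyl groups. So boron is three-coordinate, and nothing in the drawing bears a formal charge. The double bond is drawn trans, with the methyl group on C2 and the carbon C6 across it from each other. The reactant has no stereocentre. Reactant and product are isomers: same atoms, same count of hydrogens.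

Three carbons take part. C2 and C6 are the ends of the allyl unit, and C5 is its middle. Four bonds change among these atoms and B9. B9-C2 forms and B9-C6 breaks, so boron ends up on the opposite end of the allyl unit. C6-C5 rises to a double bond, and C5-C2 drops to a single bond. The two methyl groups on boron and the methyl group on C2 keep their bonds as drawn.

New in the product is a terminal vinyl group made of C5 and C6. C2 now bears boron, that vinyl group, its methyl group and its hydrogen: four different groups, which make it a stereocentre, drawn as one configuration.

Counted from the reactant at its lowest located minimum: electronic energies, gas phase, geometries from B3LYP-D3(BJ)/def2-SVP throughout. From B3LYP-D3(BJ)/def2-SVP to ωB97M-V/def2-TZVP this step's barrier goes from 15.3 kcal/mol to 12.8 kcal/mol: by -2.5 kcal/mol. Among the 47 steps of its class computed alike the median move is -1.5 kcal/mol; between -2.9 kcal/mol and -0.9 kcal/mol lie eight of ten: this step lies inside that span. The barrier at B3LYP-D3(BJ)/def2-SVP with the class's median added came within 1.4 kcal/mol of the barrier at ωB97M-V/def2-TZVP in eight of ten or more of these steps: allow for as much on a next step of the class. Held against this step: the sum, 13.8 kcal/mol, lies 1.0 kcal/mol from the barrier at ωB97M-V/def2-TZVP, 12.8 kcal/mol: inside the allowance.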